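The question is how the step `Clc1ccc([N:9]=[N+:8]=[N-:6])cc1.CO/[CH:2]=[CH:3]/C#N>>CO[C@H:2]1[N:9](c2ccc(Cl)cc2)[N:8]=[N:6][C@@H:3]1C#N` runs from its reactant end to its product end, where its transition state lies and how high its barrier is.

At the reactant end stand two separate molecules, and between them there is as yet no bond. The azide is `Clc1ccc([N:9]=[N+:8]=[N-:6])cc1`: a chain of three nitrogen atoms, N9, N8 and N6, with N9 attached to the chlorophenyl ring, a formal positive charge on the central N8 and a formal negative charge on the terminal N6. The alkene is `CO/[CH:2]=[CH:3]/C#N`: C2 carries the methoxy group, C3 carries the cyano group, each of the two carbons carries one hydrogen, and a double bond joins them.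

The drawn product is `CO[C@H:2]1[N:9](c2ccc(Cl)cc2)[N:8]=[N:6][C@@H:3]1C#N`, and it holds a five-membered ring made up of N9, N8, N6, C3 and C2. Comparing the two sides, two bonds must form. The new bond N9-C2 links the nitrogen that bears the chlorophenyl ring to the carbon that bears the methoxy group, and the new bond N6-C3 links the terminal nitrogen to the carbon that bears the cyano group. In the same step C2-C3 drops to a single bond, and N9-N8 drops to a single bond. The atoms to watch are N9 and C2 on one side, N6 and C3 on the other.

As drawn, from left to right, this step is a 1,3-dipolar cycloaddition of an azide to an alkene.

To follow the path, note that energies are given in electronic energy at B3LYP-D3(BJ)/def2-SVP in the gas phase and a barrier is counted from the complex of the two partners, unless something else is named. As for how far each bond has come, bond orders are Wiberg bond orders in the IAO basis. Along the path the bonds change in one stage.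

Where does the transition state lie? The transition state comes at 47% of the stretch of the path in which the bonds change. Taking N9-C2 and N6-C3 as the bonds to look at, the point at 47% of the stretch of the path in which the bonds change has an electronic energy at B3LYP-D3(BJ)/def2-SVP in the gas phase of 23.9 kcal/mol above the complex of the two partners, with 2.09 Å for N9-C2 (bond order 0.34), 2.12 Å for N6-C3 (0.39).

How high is the barrier? The step has a 23.9 kcal/mol barrier above the complex of the two partners, in electronic energy at B3LYP-D3(BJ)/def2-SVP in the gas phase. Beside it stands a 28.2 kcal/mol barrier above the complex of the two partners, in electronic energy at ωB97M-V/def2-TZVP//B3LYP-D3(BJ)/def2-SVP in the gas phase.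

How far have the two forming bonds come at the transition state? Early or late is judged here by the bond orders: on average the two forming bonds have come 38% of their way at the transition state (early under 40%, late over 60%), which makes it early; the place on the way, in per cent of the stretch, is a second measure.

Where do N9, C2, N6 and C3 stand beyond the transition state? The point at 74% of the stretch of the path in which the bonds change has an electronic energy at B3LYP-D3(BJ)/def2-SVP in the gas phase of 14.7 kcal/mol above the complex of the two partners, with 1.81 Å for N9-C2 (bond order 0.65), 1.80 Å for N6-C3 (0.74).

At 74% of that stretch the path is not yet at its end: the energy there lies 24.8 kcal/mol above the minimum at the product end of the path. For the whole step the calculation finds a reaction energy of -10.1 kcal/mol between the minima at the two ends of the path, in electronic energy at B3LYP-D3(BJ)/def2-SVP in the gas phase.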